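In `Fc1ccccc1[CH2:9][OH:5].CC(C)[CH:8]=[O:1]>>Fc1ccccc1[CH:9]=[O:5].CC(C)[CH2:8][OH:1]`, the bonds to be made are H9-C8 and H5-O1, and the bonds to be broken are H9-C9 and O5-H5.

As drawn, from left to right, this step is an uncatalysed transfer of two hydrogens from an alcohol to a carbonyl group.

Which molecule gives up the two hydrogens? It is the alcohol `[OH:5][CH2:9]c1ccccc1F`, ortho-fluorobenzyl alcohol. Its benzene ring carries a fluorine on the ring carbon next to the one bearing C9. C9 holds O5, H9, a second hydrogen and that ring carbon, and O5 holds H5.

Which molecule takes them up? It is the aldehyde `CC(C)[CH:8]=[O:1]`, isobutyraldehyde. Its C8 is double-bonded to O1 and also holds one hydrogen and an isopropyl group.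

What do the two carbon-oxygen bonds become? C9-O5 rises to a double bond. The product on that side is the aldehyde `[O:5]=[CH:9]c1ccccc1F`, ortho-fluorobenzaldehyde, with one hydrogen left on C9. C8-O1 drops to a single bond. The product on that side is the alcohol `CC(C)[CH2:8][OH:1]`, isobutanol, in which C8 holds the former H9 beside its own hydrogen and O1 holds the former H5.

The level is B3LYP-D3(BJ)/def2-SVP throughout, and the kind of energy is electronic; nothing was optimised in a solvent model: the gas-phase geometries are kept, and the energy in such a model is computed on them as they are; every barrier is taken from the separated molecules.

From a conductor-like polarizable continuum model of acetonitrile to the SMD (solvation model based on density) continuum model of acetonitrile this step's barrier goes from 18.5 kcal/mol to 17.9 kcal/mol: a change of -0.6 kcal/mol.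

With 249 steps of this class counted, a median shift of -0.8 kcal/mol is found, and a span of -1.0 kcal/mol to -0.5 kcal/mol for eight of ten; this step, itself counted, lies within that span.

As for a further step of this class, take 0.8 kcal/mol off the value in the conductor-like model of acetonitrile, and the result estimates that step's barrier in the SMD model of acetonitrile; the margin on that is 0.3 kcal/mol, the farthest that the span runs from its median; the margin takes up the spread of the shift: how near a continuum model comes to a real solvent is another matter.

Taking this step as the case, 18.5 kcal/mol less 0.8 kcal/mol is 17.7 kcal/mol; in the SMD model of acetonitrile the calculation finds 17.9 kcal/mol; the two lie 0.2 kcal/mol apart, inside the margin; the barrier in the conductor-like model of acetonitrile, left as it is, lies 0.6 kcal/mol from the value computed in the SMD model of acetonitrile. On the same geometries the more reliable ωB97M-V/def2-TZVP puts this step's gas-phase barrier 9.4 kcal/mol higher than B3LYP-D3(BJ)/def2-SVP does.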